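The bonds to be broken and rebuilt in `N[CH:5]1[CH2:3][O:2][CH:9]1O>>N/[CH:5]=[CH:9]\O.[O:2]=[CH2:3]` are C5-C3, C9-O2, C9-C5 and C3-O2. The bonds that change in this step: a carbon-carbon bond breaks, a carbon-oxygen bond breaks, a carbon-carbon single bond becomes a double bond and a carbon-oxygen single bond becomes a double bond; the members of its class, steps that start from one molecule, drawn from two public data sets and recomputed here, share this pattern. Membership goes by the changing bonds and by which of them share an atom, not by what else the molecule bears; the largest member has 9 non-hydrogen atoms.

The reactant `N[CH:5]1[CH2:3][O:2][CH:9]1O` is one molecule built on a saturated four-membered ring of three carbons and one oxygen, running C5, C3, O2, C9 and back to C5. C5 carries an amino group and one hydrogen. C3 is a methylene carbon, bonded to C5 and to the ring oxygen O2. C9 carries a hydroxyl group and one hydrogen, and with O2 it bears two oxygens. No formal charge stands on any atom. C5-C3 breaks and C9-O2 breaks; these ring bonds lie opposite each other and share no atom. C9-C5 rises to a double bond, and C3-O2 rises to a double bond. The products are `N/[CH:5]=[CH:9]\O`, whose new carbon-carbon double bond bears the amino group on C5 and the hydroxyl group on C9, both drawn on the same side, and formaldehyde, `[CH2:3]=[O:2]`, whose new carbon-oxygen double bond joins C3 to O2.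

Barriers from the minimum at the reactant end of the path, in electronic energy, in the gas phase, on geometries optimised at B3LYP-D3(BJ)/def2-SVP. The barrier of this step: 61.2 kcal/mol at M06-2X/def2-TZVP; 60.1 kcal/mol at ωB97M-V/def2-TZVP; the move, -1.1 kcal/mol. Among the 99 steps of its class computed alike the median move is -0.9 kcal/mol; between -1.5 kcal/mol and +0.7 kcal/mol lie eight of ten: this step lies inside that span. A median move of -0.9 kcal/mol is less than the scatter around it: the allowance counts for more than the median; what carries over to a next step computed alike is the barrier at M06-2X/def2-TZVP plus the class's median, with an allowance of 1.6 kcal/mol, as an estimate of the barrier at ωB97M-V/def2-TZVP: the sum lay that near in eight of ten or more of the steps counted. If nothing is added, this step's barrier at M06-2X/def2-TZVP is 1.1 kcal/mol off the one at ωB97M-V/def2-TZVP; with the median added the sum reads 60.3 kcal/mol and misses by 0.2 kcal/mol: within the allowance. The 99 steps counted include this step.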